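Put the two nitrile oxides side by side and the difference sits in one place. In `C[Si](C)(C)[C:6]#[N+:3][O-:1]` the carbon C6 carries a trimethylsilyl group, bonded through silicon, and in `COc1ccc([C:6]#[N+:3][O-:1])cc1` the same carbon carries a 4-methoxyphenyl group, bonded through a ring carbon with the methoxy group at the para position. In both, C6 is joined to N3, and N3 to O1. The partner in both reactions is cyclopropene, `[CH:5]1=[CH:9]C1`, and its two alkene carbons are C9 and C5. Drawn out, the reaction of the trimethylsilyl member is `C[Si](C)(C)[C:6]#[N+:3][O-:1].C1[CH:9]=[CH:5]1>>C[Si](C)(C)[C:6]1=[N:3][O:1][C@@H:5]2C[C@H:9]12`. Two bonds form: C6-C9 and O1-C5. C9-C5 drops to a single bond, C6-N3 drops from a triple to a double bond, and the atoms C6, N3, O1, C5 and C9 make up a new ring of five atoms. The group that varies stands directly on an atom that gains a bond.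

The forecaster reasoned that the aryl ring would be conjugated with the carbon-nitrogen-oxygen unit and that the para methoxy group would push electron density into it. The forecaster argued that part of this stabilisation would be lost as C6 bent on the way to the transition state. It also expected the aryl group to spread the frontier orbitals away from the end atoms. The forecaster pictured silicon as a donor that would keep the orbital density on C6 and O1, where the new bonds would form. It reasoned that the silyl compound would have no conjugation to give up on bending. The forecaster concluded that the trimethylsilyl member would have the lower barrier and guessed a definite gap between the two.

Energies are given in electronic energy at ωB97M-V/def2-TZVP//B3LYP-D3(BJ)/def2-SVP in the gas phase, unless something else is named, and a barrier is counted from the separated molecules. The blind forecast that the trimethylsilyl member would have the lower barrier does not hold: the barrier in electronic energy above the separated molecules at ωB97M-V/def2-TZVP//B3LYP-D3(BJ)/def2-SVP in the gas phase for the 4-methoxyphenyl member, 9.6 kcal/mol, is lower than that for the trimethylsilyl member, 14.1 kcal/mol. On the size of the gap, the blind forecast of 2.0 kcal/mol for the gap by which the trimethylsilyl member would lie below the other, both barriers taken in electronic energy above the separated molecules at ωB97M-V/def2-TZVP//B3LYP-D3(BJ)/def2-SVP in the gas phase, came out 6.5 kcal/mol too large. In the calculation, the barrier in electronic energy above the separated molecules at ωB97M-V/def2-TZVP//B3LYP-D3(BJ)/def2-SVP in the gas phase of the trimethylsilyl member lies 4.5 kcal/mol above that of the 4-methoxyphenyl member. On the same pair, the barrier in electronic energy above the separated molecules at B3LYP-D3(BJ)/def2-SVP in the gas phase for the trimethylsilyl member, 9.9 kcal/mol, is higher than that for the 4-methoxyphenyl member, 5.6 kcal/mol.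

Now the transition states themselves. The varied group stands on C6. The bond to ask about next is C6-C9. C6-C9 at the transition state of the 4-methoxyphenyl member, 2.27 Å, is longer than that bond at the transition state of the trimethylsilyl member, 2.20 Å. The other new bond joins O1 to C5. O1-C5 at the transition state of the trimethylsilyl member, 2.32 Å, is shorter than that bond at the transition state of the 4-methoxyphenyl member, 2.41 Å.

By bond order is meant the Wiberg bond order in the IAO basis, at B3LYP-D3(BJ)/def2-SVP. How far have the two forming bonds come, and how evenly? The two members are about the same in the mean share of their change in bond order that the two forming bonds have made and the synchronicity, all at the transition state. For the place of the saddle point on the path, the transition state is early in both members.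

Then the end of the step. The products are `C[Si](C)(C)C1=NO[C@@H]2C[C@H]12` and `COc1ccc(C2=NO[C@H]3C[C@@H]23)cc1`, each with the new five-membered ring fused to the three-membered ring left from cyclopropene. The reaction energy in electronic energy between the separate, relaxed molecules of the two sides at ωB97M-V/def2-TZVP//B3LYP-D3(BJ)/def2-SVP in the gas phase for the trimethylsilyl member, -59.8 kcal/mol, is higher than that for the 4-methoxyphenyl member, -75.2 kcal/mol.

Does the C6-C9 distance at the transition state go along with the barrier in this pair?

In this pair the lower barrier in electronic energy above the separated molecules at ωB97M-V/def2-TZVP//B3LYP-D3(BJ)/def2-SVP in the gas phase goes with the longer C6-C9 distance at the transition state.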